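`C[C:3]#[N+:9][C-:1](c1ccc(Cl)cc1)[CH:2]=[C:5](C)[CH3:4]>>C/[CH:3]=[N:9]/[C:1](c1ccc(Cl)cc1)=[CH:2]\[C:5](C)=[CH2:4]`

`C[C:3]#[N+:9][C-:1](c1c(F)c(F)c(F)c(F)c1F)[CH:2]=[C:5](C)[CH3:4]>>C/[CH:3]=[N:9]/[C:1](c1c(F)c(F)c(F)c(F)c1F)=[CH:2]\[C:5](C)=[CH2:4]`

The two reactions drawn here belong to one class: read from left to right, each is a [1,6] shift of hydrogen from a methyl group, cis to the dipole on the far carbon of the vinyl group, to the nitrile carbon of a C-vinyl nitrile ylide, giving a 2-azatriene.

The single change between the two structures is the aryl group on C1: the 4-chlorophenyl member has a benzene ring with one chlorine atom opposite the point of attachment, and the pentafluorophenyl member has a benzene ring with a fluorine atom on each of the other five ring carbons. All other atoms are drawn alike in both reactions. Each reactant is a nitrile ylide with the chain C3, N9, C1 as its dipole: N9 carries the formal positive charge and C1 the formal negative charge. C3 bears a methyl group. C1 bears, besides the aryl group, a vinyl group made of C2, which holds one hydrogen, and C5, which holds two methyl groups; C4 is the carbon of one of these methyl groups, and H4 is one of its hydrogens. In both reactions H4-C3 forms and H4-C4 breaks, C4-C5 rises to a double bond, C2-C1 rises to a double bond, C5-C2 drops to a single bond and C3-N9 drops from a triple to a double bond. The aryl group stands on C1, an atom of C2-C1, and on neither of the two carbons that share H4: N9 separates C1 from C3, and C2 and C5 separate C1 from C4. Each product is an uncharged azatriene, an open chain running C4, C5, C2, C1, N9, C3 with three double bonds in it. In it, C3 holds the former H4 beside its methyl group, and the aryl group remains on C1.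

Both kinds of energy are computed on one set of geometries, optimised at B3LYP-D3(BJ)/def2-SVP, with the harmonic frequencies from there; the barriers are given at B3LYP-D3(BJ)/def2-SVP, in the gas phase, all of them; which barrier is the lower is said only for gaps over 1.0 kcal/mol; both members' barriers are counted from the reactant at its lowest located minimum; the free energies are for 298.15 K, each molecule taken as an ideal gas at 1 atm. The 4-chlorophenyl member comes to a barrier of 10.7 kcal/mol in electronic energy, the pentafluorophenyl member to one of 12.2 kcal/mol; the 4-chlorophenyl member's is the lower by 1.5 kcal/mol. In free energy the calculation gives 9.8 kcal/mol for the 4-chlorophenyl member and 11.0 kcal/mol for the pentafluorophenyl member: the two lie 1.2 kcal/mol apart, and the 4-chlorophenyl member has the lower barrier. The 4-chlorophenyl member's barrier moves by -0.9 kcal/mol from electronic energy to free energy, the pentafluorophenyl member's by -1.2 kcal/mol; the gap between the two, counted as the pentafluorophenyl member's barrier less the 4-chlorophenyl member's, changes from +1.5 kcal/mol to +1.2 kcal/mol, by 0.3 kcal/mol. Among 123 counted pairs that 113 reactions of the class form, barriers move by 0.7 kcal/mol in the median, gaps by 0.3 kcal/mol, each taken without its sign; in eight of ten pairs the gap moves by 0.8 kcal/mol at most; where the gap is called in electronic energy, in 40 pairs, the order holds in free energy in 30, turns in none and is too close to call in 10; this pair is among those counted. As for a further pair of this class, the gap in electronic energy carries over to free energy as it is, within 0.8 kcal/mol in eight cases of ten; against a gap's 0.3 kcal/mol, a barrier's own median move is 0.7 kcal/mol: twice as much or more; none of these numbers says how accurate the harmonic treatment is. This pair's own move of the gap, 0.3 kcal/mol, lies within the 0.8 kcal/mol that covers eight cases of ten; the order of the two holds, with the 4-chlorophenyl member the lower in electronic energy as in free energy.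

How often such an estimate holds was counted on some computed cases of the class; for further cases it may hold less often.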